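Start with the carbon that carries the chlorine. In `CCC[CH2:5][C:9]Cl` that carbon, C9, holds the chlorine and one other bond, to C5, and nothing else. C5 next door carries two hydrogens and the propyl chain. The reaction as drawn is `CCC[CH2:5][C:9]Cl>>CCC/[CH:5]=[CH:9]\Cl`. H5 leaves C5 and lands on C9: the H5-C5 bond breaks, the H5-C9 bond forms, and C5-C9 rises to a double bond. As drawn, from left to right, this step is a 1,2-shift of hydrogen in a singlet carbene.

How high is the climb for that hydrogen? And when somebody hands me a barrier, which number am I holding: what kind of energy is it, and where does the count start?

What follows is electronic energy at ωB97M-V/def2-TZVP on geometries from B3LYP-D3(BJ)/def2-SVP in the gas phase wherever nothing else is named, with each barrier counted from the reactant at its lowest located minimum. Moving H5 from C5 to C9 comes with a barrier of 7.9 kcal/mol in electronic energy above the reactant at its lowest located minimum at ωB97M-V/def2-TZVP//B3LYP-D3(BJ)/def2-SVP in the gas phase. That figure is the bare electronic one. Next on the ladder of energies comes zero-point energy, and with it the step shows a barrier of 6.1 kcal/mol in electronic energy with zero-point energy above the reactant at its lowest located minimum at ωB97M-V/def2-TZVP//B3LYP-D3(BJ)/def2-SVP in the gas phase.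

The enthalpy of activation is the difference in enthalpy between the saddle point and the reactant, the heat that has to go in at constant pressure to reach the top. This step carries a barrier of 5.9 kcal/mol in enthalpy above the reactant at its lowest located minimum at ωB97M-V/def2-TZVP//B3LYP-D3(BJ)/def2-SVP in the gas phase.

Free energy comes next, the kind I look for when planning a reaction. The calculation arrives at a barrier of 6.4 kcal/mol in free energy (harmonic, 1 atm) above the reactant at its lowest located minimum at ωB97M-V/def2-TZVP//B3LYP-D3(BJ)/def2-SVP in the gas phase. With the low vibrations handled another way, the figure becomes a barrier of 6.5 kcal/mol in free energy (low modes after Grimme, 1 atm) above the reactant at its lowest located minimum at ωB97M-V/def2-TZVP//B3LYP-D3(BJ)/def2-SVP in the gas phase. The standard state is the last switch on this ladder: the step then carries a barrier of 6.4 kcal/mol in free energy (harmonic, 1 M) above the reactant at its lowest located minimum at ωB97M-V/def2-TZVP//B3LYP-D3(BJ)/def2-SVP in the gas phase and a barrier of 6.5 kcal/mol in free energy (low modes after Grimme, 1 M) above the reactant at its lowest located minimum at ωB97M-V/def2-TZVP//B3LYP-D3(BJ)/def2-SVP in the gas phase.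

What about the starting point? The reactant here is one molecule, with no second partner to bring up. The path has its own minimum at the reactant end, and counted from there the step has a barrier of 7.9 kcal/mol in electronic energy above the minimum at the reactant end of the path at ωB97M-V/def2-TZVP//B3LYP-D3(BJ)/def2-SVP in the gas phase.

Where does the climb lead? It leads to the chloroalkene `CCC/[CH:5]=[CH:9]\Cl`, with its new double bond between C5 and C9. The step has a reaction energy in electronic energy between the minima at the two ends of the path at ωB97M-V/def2-TZVP//B3LYP-D3(BJ)/def2-SVP in the gas phase that comes to -59.0 kcal/mol. It also shows a reaction energy in electronic energy between the minima at the two ends of the path at B3LYP-D3(BJ)/def2-SVP in the gas phase that comes to -61.9 kcal/mol.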